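`c1ccc(/[CH:6]=[CH:9]/[CH:2]=[CH:10]\[CH:8]=[CH:3]/[CH3:5])cc1>>c1ccc([CH2:6]/[CH:9]=[CH:2]\[CH:10]=[CH:8]/[CH:3]=[CH2:5])cc1`

`C[Si](C)(C)/[CH:6]=[CH:9]/[CH:2]=[CH:10]\[CH:8]=[CH:3]/[CH3:5]>>C[Si](C)(C)[CH2:6]/[CH:9]=[CH:2]\[CH:10]=[CH:8]/[CH:3]=[CH2:5]`

Taken from left to right as drawn, each of the two reactions is a [1,7]-sigmatropic hydrogen shift.

Both members share one seven-carbon chain, running from C5 through C3, C8, C10, C2 and C9 to C6, and the changes along it are the same in each. On the left-hand side the chain ends at C5, a methyl carbon that holds H5; on the right-hand side C5 is a terminal methylene carbon and the former H5 stands on C6, now a saturated carbon. The right-hand side has the new bond H5-C6 and new double bonds at C5-C3, C8-C10 and C2-C9, each of them single on the left-hand side. Gone from it are H5-C5 and the double bonds at C3-C8, C10-C2 and C9-C6, each of them single on the right-hand side. The one group that is changed is the substituent on C6: a phenyl ring, bonded through a ring carbon, in the phenyl member, and a trimethylsilyl group, bonded through silicon, in the trimethylsilyl member. On each side this group sits directly on C6, an atom whose bonds change: at the double-bonded end of the chain on the left-hand side, and beside H5 on the right-hand side.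

Reaction energies are ranked with their signs, the more negative being the lower, and not ranked at 1.0 kcal/mol or less apart; what is compared throughout is the electronic reaction energy in the gas phase; the structures of reactants and products were optimised once, at B3LYP-D3(BJ)/def2-SVP, and both levels use them; right-hand side less left-hand side, taken between the reactant and the product, each at its lowest located minimum: that is either member's reaction energy.

Taken at B3LYP-D3(BJ)/def2-SVP, the reaction energy is 7.7 kcal/mol in the phenyl member's case and 0.4 kcal/mol in the trimethylsilyl member's: a difference of 7.3 kcal/mol, and the trimethylsilyl member lies lower.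

The phenyl member has a reaction energy of 4.8 kcal/mol at ωB97M-V/def2-TZVP, the trimethylsilyl member one of 0.1 kcal/mol; the difference comes to 4.7 kcal/mol, and the lower value belongs to the trimethylsilyl member.

The trimethylsilyl member's reaction energy less the phenyl member's equals the energy of an exchange on paper, in which the trimethylsilyl member's reaction runs forwards and the phenyl member's backwards.

The shifts from B3LYP-D3(BJ)/def2-SVP to ωB97M-V/def2-TZVP are -2.9 kcal/mol (the phenyl member) and -0.3 kcal/mol (the trimethylsilyl member); that takes the difference from -7.3 kcal/mol to -4.7 kcal/mol: a change of 2.6 kcal/mol.

For this class the count runs over 165 pairs, which draw on 68 reactions: one reaction energy shifts by 0.7 kcal/mol and a pair's difference by 1.2 kcal/mol (median sizes); in eight pairs out of ten the difference changes by 2.3 kcal/mol at most; of 97 pairs with a lower member at B3LYP-D3(BJ)/def2-SVP, that member is still the lower at ωB97M-V/def2-TZVP in 81, the other one in none, and the call is too close in 16; the pairs counted for the class include this pair.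

On a further pair from this class, take the difference at ωB97M-V/def2-TZVP to be its value at B3LYP-D3(BJ)/def2-SVP: within 2.3 kcal/mol of that value eight times out of ten; the ranking is kept in 81 of 97 ranked pairs; here the difference is no steadier than a single reaction energy, whose median shift is 0.7 kcal/mol against 1.2 kcal/mol; what is measured is the change of level, not the error of either level.

This pair's own difference changes by 2.6 kcal/mol between the two settings, outside the rule's 2.3 kcal/mol; the ranking is the same both times: the trimethylsilyl member lies lower at B3LYP-D3(BJ)/def2-SVP and at ωB97M-V/def2-TZVP.

How often such an estimate holds was counted on some computed cases of the class; for further cases it may hold less often.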